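The bonds to be made and broken are read from the labelled atoms of `C[C:2](=[CH2:9])[N-:1][N+:3]#[C:6]c1ccccc1F>>C[C:2]1=[N:1][N:3]=[C:6](c2ccccc2F)[CH2:9]1`. The step drawn here, read from left to right, is a 1,5-electrocyclisation of an N-vinyl nitrile imine. C6-C9 forms on the product side, joining the carbon that bears the fluorophenyl ring to the methylene end of the vinyl group. The reactant is an open chain, neutral overall, with a formal negative charge on N1 and a formal positive charge on N3. N1 is bonded to C2 and to N3; C2 carries a methyl group and is doubly bonded to C9, a terminal methylene carbon; N3 is triply bonded to C6, and C6 carries a phenyl ring with a fluorine at one ortho position. The product is a five-membered ring with two adjacent nitrogen atoms, and it bears no formal charge. Within it, N1-C2 rises to a double bond, C2-C9 drops to a single bond, and C6-N3, a triple bond in the reactant, is a double bond in the product. As drawn, no bond of the reactant is gone outright. C9, with its two hydrogens, stands between C2 and C6 in the product. By reaction energy is meant the difference between the reactant and the product, each at its lowest located minimum; all energies are electronic energies in the gas phase; both levels are run on one set of geometries, from B3LYP-D3(BJ)/def2-SVP. For this step the calculation gives a reaction energy of -46.4 kcal/mol at M06-2X/def2-TZVP and of -52.7 kcal/mol at ωB97M-V/def2-TZVP, a shift of -6.3 kcal/mol. In this class, with 133 steps counted, the median shift is -5.8 kcal/mol, with eight of ten between -6.5 kcal/mol and -5.1 kcal/mol; among those counted, this step lies inside that span. For a further step of this class, the reaction energy at ωB97M-V/def2-TZVP is estimated as the one at M06-2X/def2-TZVP less 5.8 kcal/mol, allowing 0.7 kcal/mol, as far as that span reaches from the median; the margin is on the shift between the two levels alone, not on how accurate either level is. Worked on this step, -46.4 kcal/mol less 5.8 kcal/mol makes -52.2 kcal/mol; the value computed at ωB97M-V/def2-TZVP is -52.7 kcal/mol, a gap of 0.5 kcal/mol, inside the margin.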